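`O=c1o[cH:9][cH:3][cH:2][cH:6]1.C[Se][CH:5]=[CH2:1]>>C[Se][C@H:5]1[C@@H:6]2C(=O)O[C@@H:9]([CH:3]=[CH:2]2)[CH2:1]1`

`O=c1o[cH:9][cH:3][cH:2][cH:6]1.Cc1ccc([CH:5]=[CH2:1])cc1>>Cc1ccc([C@H:5]2[C@@H:6]3C(=O)O[C@@H:9]([CH:3]=[CH:2]3)[CH2:1]2)cc1`

The two reactions shown share their class: either one, taken from left to right as drawn, is a Diels-Alder reaction of a 2-pyrone with an alkene.

The methylseleno member and the 4-methylphenyl member have the same pyrone on the left-hand side, `O=c1o[cH:9][cH:3][cH:2][cH:6]1`. In that ring the carbonyl carbon stands between the ring oxygen and C6, C9 is bonded to the ring oxygen, and C2 and C3 link C6 to C9, with double bonds drawn at C6-C2 and C3-C9. Beside the pyrone stands an alkene, whose double bond joins C5 to the methylene end C1. The right-hand side of each member is one molecule, a bicyclic lactone. For both members, C6-C5 forms and C9-C1 forms. C5-C1 drops to a single bond, C6-C2 and C3-C9 each drop to a single bond, and C2-C3 rises to a double bond. No bond is lost outright. C6 and C9 are the bridgeheads of the right-hand side, linked by three two-atom bridges: the carbonyl carbon with the ring oxygen, C2-C3, and C5-C1.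

The one group that is changed stands on C5. In the methylseleno member that group is bonded to C5 through selenium; in the 4-methylphenyl member it is bonded to C5 through a ring carbon. On the left-hand side the group is therefore directly on an atom whose bonds change, the alkene carbon C5, with C1 next to it. On the right-hand side it stands on that same atom, a ring carbon bonded to C6 and C1.

Neither the kind of energy nor the level changes: each number is an electronic reaction energy at B3LYP-D3(BJ)/def2-SVP; reactants and products keep their gas-phase structures, and the solvent model is applied to these in a single-point calculation; which member has the lower, that is the more negative, reaction energy is said only for differences above 1.0 kcal/mol; a reaction energy is, for both members, the difference between the separate, relaxed molecules of the two sides, left-hand side subtracted from right-hand side.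

Taken in the gas phase, the reaction energy is -25.4 kcal/mol in the methylseleno member's case and -23.3 kcal/mol in the 4-methylphenyl member's; the difference comes to 2.1 kcal/mol, and the lower value belongs to the methylseleno member.

The methylseleno member's reaction energy in a conductor-like polarizable continuum model of toluene amounts to -25.1 kcal/mol, the 4-methylphenyl member's to -22.8 kcal/mol, so that the methylseleno member lies 2.3 kcal/mol lower.

Subtracting the methylseleno member's reaction energy from the 4-methylphenyl member's gives the energy of a formal exchange: the 4-methylphenyl member's reaction forwards, the methylseleno member's backwards.

The step from the gas phase to the conductor-like model of toluene changes the reaction energy of the methylseleno member by +0.3 kcal/mol and that of the 4-methylphenyl member by +0.5 kcal/mol; that takes the difference from +2.1 kcal/mol to +2.3 kcal/mol: a change of 0.2 kcal/mol.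

Within the class (168 counted pairs from 123 reactions), a reaction energy shifts by 0.5 kcal/mol in the median, a difference by 0.2 kcal/mol (sizes only); eight in ten differences change by 0.4 kcal/mol at most; a lower member is named in the gas phase in 118 pairs; in the conductor-like model of toluene that member stays lower in 115, gives way in none, and the call is too close in 3; this pair was itself counted for the class.

In the case of one more pair from this class, take the difference in the conductor-like model of toluene to be its value in the gas phase: within 0.4 kcal/mol of that value eight times out of ten; of the 118 ranked pairs the ranking survives in 115; one reaction energy alone shifts by 0.5 kcal/mol in the median, at least double the 0.2 kcal/mol of a difference; the accuracy of the continuum model is not what these counts test.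

This pair: a change of 0.2 kcal/mol in the difference, within the 0.4 kcal/mol that covers eight pairs in ten; the methylseleno member stays the lower member, in the gas phase and in the conductor-like model of toluene.

How often such an estimate holds was counted on some computed cases of the class; for further cases it may hold less often.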